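`C[Si](C)(C)[N:2]=[N+:4]=[N-:9].C/[CH:1]=[CH:6]/C=O>>C[Si](C)(C)[N:2]1[N:4]=[N:9][C@@H:1](C)[C@@H:6]1C=O`

`COc1ccc([N:2]=[N+:4]=[N-:9])cc1.C/[CH:1]=[CH:6]/C=O>>COc1ccc([N:2]2[N:4]=[N:9][C@@H:1](C)[C@@H:6]2C=O)cc1`

Taken from left to right as drawn, the one reaction is a 1,3-dipolar cycloaddition of an azide to an alkene and so is the other.

The single change between the two reactions is the group on N2: a trimethylsilyl group in the trimethylsilyl member, a 4-methoxyphenyl group in the 4-methoxyphenyl member. The left-hand side of the trimethylsilyl member holds trimethylsilyl azide, that of the 4-methoxyphenyl member 4-methoxyphenyl azide; in each azide the nitrogens N2, N4 and N9 form a chain, with formal charges on N4 and N9. The partner on the left-hand side of both is one unsaturated aldehyde with the double bond C6-C1: C6 bears the aldehyde group and C1 a methyl group. The right-hand side of each member is a single molecule with a five-membered ring of N2, N4, N9, C1 and C6. The bonds N2-C6 and N9-C1 are new on that side. N2-N4 drops to a single bond, and C6-C1 drops to a single bond. The formal charges on N4 and N9 are gone, and C1 and C6 are drawn as stereocentres. The changed group sits directly on N2, an atom whose bonds change, on both sides of each reaction: through silicon, which carries three methyl groups, in the trimethylsilyl member, and through a ring carbon in the 4-methoxyphenyl member. The methoxy group of that ring is further off, on the ring carbon opposite.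

A reaction energy is, for both members, the difference between the separate, relaxed molecules of the two sides, left-hand side subtracted from right-hand side; what is compared throughout is the electronic reaction energy in the gas phase; which member has the lower, that is the more negative, reaction energy is said only for differences above 1.0 kcal/mol; structures are not part of the comparison: reactants and products are those optimised at B3LYP-D3(BJ)/def2-SVP for both levels.

For the reaction energy at B3LYP-D3(BJ)/def2-SVP the calculation returns -17.2 kcal/mol for the trimethylsilyl member and -22.7 kcal/mol for the 4-methoxyphenyl member; the 4-methoxyphenyl member's reaction energy is the lower of the two, by 5.5 kcal/mol.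

At B3LYP-D3(BJ)/def2-TZVP the trimethylsilyl member shows a reaction energy of -10.4 kcal/mol, the 4-methoxyphenyl member one of -16.3 kcal/mol; the 4-methoxyphenyl member's reaction energy is the lower of the two, by 5.9 kcal/mol.

The difference, the 4-methoxyphenyl member's reaction energy less the trimethylsilyl member's, is itself a reaction energy: that of a formal exchange, the 4-methoxyphenyl member's reaction run forwards and the trimethylsilyl member's run backwards.

Between B3LYP-D3(BJ)/def2-SVP and B3LYP-D3(BJ)/def2-TZVP the shifts in reaction energy are +6.8 kcal/mol for the trimethylsilyl member, +6.4 kcal/mol for the 4-methoxyphenyl member; that takes the difference from -5.5 kcal/mol to -5.9 kcal/mol: a change of 0.4 kcal/mol.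

The count for this class covers 490 pairs built from 505 reactions: this change of level shifts a reaction energy by 6.8 kcal/mol and the difference within a pair by 0.4 kcal/mol, median sizes; in eight pairs out of ten the difference changes by at most 0.9 kcal/mol; 350 pairs can be ranked at B3LYP-D3(BJ)/def2-SVP, and at B3LYP-D3(BJ)/def2-TZVP the ranking is unchanged in 299, reversed in 1 and lost, as too close, in 50; that count includes this pair.

If the pair is a new one of this class, take the difference at B3LYP-D3(BJ)/def2-TZVP to be its value at B3LYP-D3(BJ)/def2-SVP: within 0.9 kcal/mol of that value eight times out of ten; of the 350 ranked pairs the ranking survives in 299; the 0.4 kcal/mol of a difference compares with 6.8 kcal/mol for a reaction energy on its own: at least double; the counts compare one setting with the other and give no verdict on either level.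

The rule, applied to this pair, misses by 0.4 kcal/mol, within the 0.9 kcal/mol allowed; the 4-methoxyphenyl member stays the lower member, at B3LYP-D3(BJ)/def2-SVP and at B3LYP-D3(BJ)/def2-TZVP.

How often such an estimate holds was counted on some computed cases of the class; for further cases it may hold less often.

The reaction energies are better taken from ωB97M-V/def2-TZVP, which on the same geometries gives -20.7 kcal/mol for the trimethylsilyl member and -26.8 kcal/mol for the 4-methoxyphenyl member.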